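Here is today's step, as drawn: `Cc1cc(/C=C2\CCC[N@@H+:1]([C@:2](Oc3ccccc3)(OC(C)(C)C)[O-:7])C2)on1.[nH:3]1[c:4](cccc1)=[O:11]>>[C@@:2]([N:1]1C/C(=C/c2onc(C)c2)CCC1)(Oc1ccccc1)([OH:7])OC(C)(C)C.c1[c:4]([n:3]ccc1)[OH:11]`

The forecaster thought that the pyridone should act as a shuttle with two working ends. Before you follow that thought, read the drawing with me. In the substrate, N1 carries H1 and a formal plus charge, and O7, bonded to C2, carries a formal minus charge. In the pyridone, N3 carries H3 and C4 carries O11. In the products, O7 carries the former H3 and O11 carries the former H1. Two bonds form, O7-H3 and H1-O11, and two break, N1-H1 and N3-H3.

As drawn, the step is a proton relay via 2-pyridone which converts a zwitterionic tetrahedral adduct into the neutral form.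

What can you say about the energy from the structures alone? The forecaster argued that the charge-separated adduct should lie very high in energy in the gas phase. Losing that charge separation should be strongly downhill, even with the price of the less favoured pyridone tautomer. The forecaster reasoned that the contacts between the partners should be short in the reactants. It concluded that the barrier should arise mainly from a slight contraction of the ring formed by the partners and from the initial motion of the protons.

And which proton should go first? The forecaster reasoned that O7 should be a far stronger base than the deprotonated pyridone nitrogen, so H3 should move almost freely. That should leave an oxygen of pyridonate character facing H1, and the transfer of H1 should complete the neutralisation. The transition state should be early with respect to H1. N1-H1 should be stretched only moderately beyond its normal length. The forecaster expected H1-O11 to be long but much shorter than an ordinary weak contact of such a hydrogen. It argued that the ammonium should be a strong donor and that O11 should gain charge as H3 departed.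

Now you turn to the calculation. The source of the structures and energies is OrbMol v2, a neural network potential. Barriers start from the minimum on the reactant side, in gas-phase electronic energy; at the start of the path the molecules form one complex.

How high is the barrier? The computation gives a barrier of 5.1 kcal/mol. The blind guess of 3.0 kcal/mol for the barrier proved 2.1 kcal/mol too low. The start is one located arrangement of the partners, in one conformer, which need not be the lowest.

And the step as a whole? Here you have a reaction energy of -1.6 kcal/mol from start to end of the path, with the products still together as one complex.

Now look at the saddle point, with the proton from the pyridone as your next question. On the reactant side you have N3-H3 of length 1.05 Å at the path's start. The saddle point shows an N3-H3 distance of 1.35 Å in the transition structure and O7-H3 at 1.15 Å at the saddle.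

GFN2-xTB provided the Wiberg bond orders. For the same proton you read N3-H3 with a bond order of 0.36 in the transition structure and O7-H3 with a bond order of 0.50. What about the two carbon-oxygen bonds? There the computation gives C2-O7 with a bond order of 1.12 and O11-C4 with a bond order of 1.40. For the proton from the substrate, the values are N1-H1 with a bond order of 0.69 and H1-O11 with a bond order of 0.19.

What about the lengths around H1? On the reactant side you measure N1-H1 at 1.05 Å at the start of the path. The computed saddle point has N1-H1 at 1.10 Å at the transition state. The forecast of 1.17 Å for N1-H1 turned out 0.07 Å too long. Set beside the other nitrogen, N3-H3 at the transition state, 1.35 Å, is longer than N1-H1, 1.10 Å.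

One bond remains. On the product side you find H1-O11 of length 1.00 Å at the product end of the path. The saddle point has H1-O11 measuring 1.49 Å at the saddle point. The guess of 1.42 Å for H1-O11 was 0.07 Å too short. The potential imitates ωB97M-V in def2-TZVPD. To match DFT on like steps, the energy of the saddle point was lowered by three tenths of a kcal/mol. The electronic energies include no zero-point energy, and a hydrogen moves in this step.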